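In `CCC(=O)[C:6](/[CH:8]=[N:1]/C)=[CH:9]/[O:7][C:3](C)=O>>CCC(=O)/[C:6](=[CH:8]/[N:1](C)[C:3](C)=O)[CH:9]=[O:7]`, an acetyl group sits on O7 of the reactant, with C3 as its carbonyl carbon. O7 is bonded to C9, a carbon with one hydrogen that is drawn double to C6. C6 carries a propanoyl group, attached through its ketone carbon, and the imine carbon C8, which bears one hydrogen. C8 is drawn double to N1, and N1 bears a methyl group. The chain of C9, C6 and C8 puts the ester oxygen O7 at one end and the imine nitrogen N1 at the other. The acetyl group moves across this chain from oxygen to nitrogen: O7-C3 breaks and the new bond N1-C3 forms. Along the chain the double bonds change places: C9-O7 rises to a double bond, C6-C9 drops to a single bond, C8-C6 rises to a double bond and N1-C8 drops to a single bond. In the product, O7 is the oxygen of an aldehyde group on C9, and N1 is an amide nitrogen that bears the acetyl group beside its methyl group. Of this reaction's class 36 reactions are computed by us and summarised on a card (the numbers of one class's reactions, counted together); each is, as drawn, a 1,5-shift of an acyl group from oxygen to nitrogen; without exception they start from a 3-(methylimino)prop-1-enyl carboxylate, carbonate, carbamate or thiocarbonate, a 3-(methylimino)prop-1-enyl acetate with a group at position 2, a 3-iminoprop-1-enyl acetate with a carbon group other than methyl on nitrogen, or a 3-(methylimino)prop-1-enyl carboxylate with methyl at position 1 (the carbon that bears oxygen) and a carbon group at position 3 (the imine carbon). A barrier counts from the minimum at the reactant end of the path; all energies are electronic, at ωB97M-V/def2-TZVP//B3LYP-D3(BJ)/def2-SVP in the gas phase. From 7.3 kcal/mol to 15.5 kcal/mol run the middle eight tenths of the card's barriers; the median of all is 10.2 kcal/mol. The card checks itself: one member is left out and estimated by the median of the rest, and so each in turn; the mean miss is 2.1 kcal/mol, and 58% of the members are met within two kcal/mol. Left out in its turn, this reaction is given 10.3 kcal/mol. This reaction's own calculation finds a barrier of 7.1 kcal/mol. This barrier lies under the lower end of the span in which eight of ten of the card's barriers lie. By 3.2 kcal/mol the estimate is too high: a miss larger than the card's mean error, 2.1 kcal/mol. At the saddle point, N1-C3 spans 1.83 Å to 1.88 Å over the card's middle eight tenths, is estimated at 1.84 Å and calculated at 1.90 Å; O7-C3 spans 1.50 Å to 1.60 Å over the card's middle eight tenths, is estimated at 1.54 Å and calculated at 1.58 Å.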